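How does this reaction go, `COc1ccccc1[C:1]1=[CH:6][CH2:5][O:3][S@@:7](=O)[CH2:9]1>>COc1ccccc1[C:1]([CH:6]=[CH2:5])=[CH2:9].O=[S:7]=[O:3]`, and how high is its barrier?

Two bonds have to break, C9-S7 and C5-O3, and no other bond is lost. C9-C1 rises to a double bond, C6-C5 rises to a double bond, and O3-S7 rises to a double bond. C1-C6 drops to a single bond.

Let us walk round the reactant to see where those changes sit. It is a six-membered ring, drawn with C1, C6, C5, O3, S7 and C9 in that sequence, and C9 closes back onto C1. C1 carries the aryl group, a benzene ring with a methoxy group on the position next to the point of attachment. The one double bond of the six-membered ring joins C1 and C6. S7 carries a further oxygen outside the ring, double-bonded to it, and has O3 and C9 as its ring neighbours. C5 and C9 are both methylene carbons.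

Now cut the ring at C9-S7 and C5-O3. S7 departs with O3 and the outer oxygen, and that unit is sulfur dioxide, `O=[S:7]=[O:3]`. The carbons C9, C1, C6 and C5 remain as an open chain, the diene `[CH2:5]=[CH:6][C:1](=[CH2:9])c1ccccc1OC`, with C9 and C5 as its methylene ends and the aryl group on C1. C1-C6 is the single bond between its two double bonds. No hydrogen changes its atom, and no bond of the aryl group or the methoxy group changes. One molecule gives two. S7 is a stereocentre as drawn, and the sulfur of the product carries two like oxygens, so that stereocentre is gone.

At the saddle point the reacting atoms form a ring of six atoms, and its shape is endo. How high does that saddle point stand?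

Energies are electronic, at B3LYP-D3(BJ)/def2-SVP; the barrier is counted from the minimum at the reactant end of the path; each number in a solvent rests on single points at the gas-phase geometries and is set against the gas phase; 0.5 kcal/mol or less counts as about the same. The calculation finds a barrier of 19.4 kcal/mol in the gas phase. With the conductor-like model, acetonitrile raises the barrier by 0.6 kcal/mol; toluene raises it by 0.4 kcal/mol: the second counts as about the same as in the gas phase. With SMD, acetonitrile raises the barrier by 0.5 kcal/mol; toluene raises it by 0.5 kcal/mol: both count as about the same as in the gas phase. For each solvent the two continuum models, the conductor-like one and SMD, give barriers within 0.5 kcal/mol of each other. Charges are IAO charges. The labelled atoms are C1, C6, C5, O3, S7 and C9, the ring atoms of the reactant as drawn, and the bonds that change at them are C9-S7, C5-O3, C9-C1, C6-C5, O3-S7 and C1-C6. The labelled atoms bear 0.28 e more charge, whatever its sign, at the transition state than at the reactant end of the path. Take 100 steps computed alike whose labelled atoms bear over 0.10 e more charge, signs aside, at the transition state: acetonitrile in the conductor-like model lowers the barrier in 62 of them, leaves it about the same in 21 and raises it in 17; this step is among the 17 with the higher barrier; in SMD acetonitrile leaves this step's barrier about the same.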